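In `C=[C:2]=[O:1].O=[C:7]=[CH:9]Br>>C=[C:2]1[O:1][C:7](=O)[C@@H:9]1Br` the bonds to make are C9-C2 and C7-O1, while C9-C7 and C2-O1 each drop to a single bond. The step drawn here, read from left to right, is a [2+2] cycloaddition of two ketenes to a 4-alkylidene beta-lactone (the diketene type).

One molecule, `C=[C:2]=[O:1]`, is the parent ketene. Its C2 stands between two double bonds: one to O1 and one to an unlabelled methylene carbon. C2 carries no hydrogen, and the two hydrogens of this molecule both sit on the methylene end. O1 is a bare terminal oxygen with nothing else on it.

The other molecule, `O=[C:7]=[CH:9]Br`, is bromoketene. Its C7 also stands between two double bonds, one to an unlabelled oxygen and one to C9. C7 carries no hydrogen, and C9 carries one hydrogen and the bromine.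

Each ketene uses one of its two double bonds in this step. The parent ketene reacts through C2-O1 and keeps its double bond from C2 to the methylene carbon. Bromoketene reacts through C9-C7 and keeps its double bond from C7 to the unlabelled oxygen. The pairing as drawn joins carbon to carbon at C9-C2 and carbon to oxygen at C7-O1. Two bonds form, no bond breaks outright and no atom leaves, so every atom of both ketenes ends up in the one product.

That product, `C=[C:2]1[O:1][C:7](=O)[C@@H:9]1Br`, has a new four-membered ring made of C2, O1, C7 and C9. O1 is now the ring oxygen, linking C2 and C7. C2 bears the exocyclic methylene, C7 bears the carbonyl oxygen, and C9 is a stereocentre bearing its hydrogen and the bromine.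

Counted from the separated molecules; in this class two molecules meet at the saddle point; all at B3LYP-D3(BJ)/def2-SVP, geometries and harmonic frequencies too, as ideal gases at 298.15 K and 1 atm each. A Gibbs free energy of activation adds to the electronic barrier the changes in zero-point energy, thermal enthalpy and, times minus the temperature, entropy. This reaction's barrier: 18.1 kcal/mol in electronic energy, 31.1 kcal/mol in free energy; the correction is +13.0 kcal/mol. Two molecules become one unit at the saddle point, so free motion turns into vibration: the entropy term alone comes to +12.1 kcal/mol. 272 reactions of the class are counted: their median correction is +14.0 kcal/mol, and four of five run from +13.1 kcal/mol to +14.9 kcal/mol; here it lies under that range. Adding 14.0 kcal/mol to the electronic barrier of each of these reactions gave the one in free energy to within 0.9 kcal/mol in at least four cases in five: the margin to keep. Here: 32.1 kcal/mol by the sum, 31.1 kcal/mol by the calculation: 1.0 kcal/mol apart, outside the margin.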